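Draw the two partners side by side and the choice is plain. The diazo compound `C[CH:3]=[N+:1]=[N-:4]` has a methyl group and one hydrogen on its carbon C3, then N1 in the middle, then the terminal nitrogen N4. The alkyne `Clc1ccccc1C[C:2]#[CH:6]` has two different ends: C6 holds a hydrogen, and C2 holds a methylene that leads to a benzene ring with a chlorine on the ring carbon next to the point of attachment. The two ends of the diazo compound each need a partner on the triple bond, and the two alkyne carbons are not alike, so two different rings can come out.

One way runs `C[CH:3]=[N+:1]=[N-:4].Clc1ccccc1C[C:2]#[CH:6]>>C[C@@H:3]1[N:1]=[N:4][C:2](Cc2ccccc2Cl)=[CH:6]1`. Here C3-C6 forms and N4-C2 forms, and the substituted alkyne carbon ends up bonded to nitrogen: this is the substituted carbon at nitrogen path. The other way runs `C[CH:3]=[N+:1]=[N-:4].Clc1ccccc1C[C:2]#[CH:6]>>C[C@@H:3]1[N:1]=[N:4][CH:6]=[C:2]1Cc1ccccc1Cl`. Here C3-C2 forms and N4-C6 forms, and the substituted alkyne carbon ends up bonded to the carbon C3: this is the substituted carbon at carbon path. Each product is a ring of five atoms. In both rings C3 keeps its methyl group, N1 and N4 are joined by a double bond, and C2 and C6 are joined by a double bond as well.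

From the structures alone, one would expect the two ends of the diazo compound to behave differently. The forecaster reasoned that C3 would be the nucleophilic end. It reasoned that the highest occupied orbital of the diazo compound would have its largest coefficient on C3. The forecaster judged that the substituent on the alkyne would leave its lowest unoccupied orbital polarised toward C6. The forecaster reasoned that matching the large coefficients would pair C3 with C6 and would leave N4 to close onto C2. The forecaster argued that the rival pairing would bring the methyl-bearing C3 onto the substituted C2 and would join mismatched orbital ends. The forecaster expected that the substituted carbon at nitrogen path would have the lower barrier.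

What follows is electronic energy at ωB97M-V/def2-TZVP on geometries from B3LYP-D3(BJ)/def2-SVP in the gas phase, with each barrier counted from the separated molecules, wherever nothing else is named. The blind forecast that the substituted carbon at nitrogen path would have the lower barrier does not hold: the barrier in electronic energy above the separated molecules at ωB97M-V/def2-TZVP//B3LYP-D3(BJ)/def2-SVP in the gas phase on the substituted carbon at carbon path, 14.3 kcal/mol, and that on the substituted carbon at nitrogen path, 14.7 kcal/mol, are about the same.

Now to the saddle points themselves, and how much of each new bond is in place there. At both of them the reacting atoms form a ring of five atoms. Bond orders are Wiberg bond orders in the IAO basis, at B3LYP-D3(BJ)/def2-SVP. For the pair C3-C6 and N4-C2, the optimised structure has 2.25 Å for C3-C6 and 2.39 Å for N4-C2 at the transition state of the substituted carbon at nitrogen path. C3-C6 has made 29% of its change in bond order, and N4-C2 has made 20% of its change in bond order. Turning to the pair C3-C2 and N4-C6, the saddle point shows 2.27 Å for C3-C2 and 2.31 Å for N4-C6 at the transition state of the substituted carbon at carbon path. C3-C2 has made 29% of its change in bond order, and N4-C6 has made 24% of its change in bond order.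

As for where these saddle points lie between the starting materials and the rings, the transition state is early in both paths.

Now the energy gap between the two ways of closing the ring. The barrier in electronic energy above the separated molecules at ωB97M-V/def2-TZVP//B3LYP-D3(BJ)/def2-SVP in the gas phase of the substituted carbon at nitrogen path and that of the substituted carbon at carbon path lie 0.4 kcal/mol apart, which counts as about the same. The substituted carbon at carbon path and the substituted carbon at nitrogen path lie too close to name a winner.

The two rings differ in where the benzyl group sits, and for the whole change the reaction energy in electronic energy between the separate, relaxed molecules of the two sides at ωB97M-V/def2-TZVP//B3LYP-D3(BJ)/def2-SVP in the gas phase on the substituted carbon at carbon path, -58.7 kcal/mol, is higher than that on the substituted carbon at nitrogen path, -60.0 kcal/mol.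

The geometries carry barriers of their own, and the barrier in electronic energy above the separated molecules at B3LYP-D3(BJ)/def2-SVP in the gas phase on the substituted carbon at carbon path, 10.2 kcal/mol, is lower than that on the substituted carbon at nitrogen path, 11.6 kcal/mol.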